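`Fc1ccc([C:2]#[N+:1][O-:5])cc1.COC[CH:6]=[CH2:9]`

Five atoms, C2, N1, O5, C9 and C6, make up the ring in which the bonds change at the saddle point of the step `Fc1ccc([C:2]#[N+:1][O-:5])cc1.COC[CH:6]=[CH2:9]>>COC[C@H:6]1[C:2](c2ccc(F)cc2)=[N:1][O:5][CH2:9]1`. The step drawn here, read from left to right, is a 1,3-dipolar cycloaddition of a nitrile oxide to an alkene. The nitrile oxide `[O-:5][N+:1]#[C:2]c1ccc(F)cc1` brings three of these atoms in a row: C2 is triply bonded to N1, N1 is singly bonded to O5, and the drawing places a formal plus charge on N1 and a formal minus charge on O5. The alkene `[CH2:9]=[CH:6]COC` brings the other two atoms, C6 and C9, joined by a double bond. The product `COC[C@@H:6]1[CH2:9][O:5][N:1]=[C:2]1c1ccc(F)cc1` holds all of these atoms in one ring: C6 is joined to C2 and to C9, C2 is doubly bonded to N1, N1 is joined to O5, and O5 is joined to C9.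

Two bonds form between the partners. C2-C6 forms between the carbon of the nitrile oxide and the inner carbon of the alkene. O5-C9 forms between the oxygen of the nitrile oxide and the end carbon of the alkene. C2-N1 drops from a triple to a double bond, and C6-C9 drops to a single bond. No connection between atoms is lost in the step as drawn, and the formal charges on N1 and O5 are absent from the product.

At C2 stands a benzene ring, joined through one ring carbon and carrying fluorine at the opposite ring position. N1 and O5 carry no further group. C6 bears one hydrogen and a methoxymethyl group, whose methylene carbon stands directly on C6 and whose ether oxygen carries a methyl group. C9 is a methylene end with two hydrogens and no substituent. The substituted alkene carbon is therefore the one that becomes bonded to the carbon bearing the benzene ring, and the unsubstituted one becomes bonded to oxygen. In the product the methoxymethyl group stands on the ring at C6, between C2 and C9, and the fluorinated benzene ring stands on C2, next to N1. C6 now has four different neighbours, and the product is drawn with one configuration at that atom.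

Energies are electronic, at B3LYP-D3(BJ)/def2-SVP in the gas phase, counted from the complex of the two partners; how far a bond has come means the share made of its change in Wiberg bond order between the path's two ends. 19.0 kcal/mol up to the saddle point, -34.0 kcal/mol from end to end of the path. The saddle point in numbers: C2-C6 2.24 Å (bond order 0.31) and O5-C9 2.24 Å (bond order 0.26). The 1,461 steps of its class, computed alike, have a median of 26% for how far the two forming bonds have come at the saddle point, and eight of ten lie between 21% and 31%; here it is 30% on the mean: this step lies at the upper edge of that span, within a point of its end. Up to a reaction energy of -34.6 kcal/mol, their median, these steps make up the more downhill half, with saddle points at a median of 24%; the other half at 29%: in this class the bonds have come less far at the saddle points of the more downhill steps; this step is of the less downhill half. Its class beside two others computed alike, in the order of their median reaction energies; each gives that median and the median of how far the bonds have come at the saddle points: this step's class, 1,461 steps: -34.6 kcal/mol, 26%; a six-electron ring closure of a dienylketene to a cyclohexa-2,4-dienone, 94 steps: -28.2 kcal/mol, 28%; an ester pyrolysis (syn elimination of an acid from a carboxylic or carbonic ester), 54 steps: +9.6 kcal/mol, 53%. Within 5 points of the median of this step's class: there lie eight of ten or more of its steps, and so much a next step of the class has to allow for; less far the more downhill that next step is. For steps of this kind the more reliable ωB97M-V/def2-TZVP puts the reaction energy about 10 kcal/mol lower than B3LYP-D3(BJ)/def2-SVP does, which would make it about -44 kcal/mol for this step. At ωB97M-V/def2-TZVP the median reaction energy for this step's class would be about -45 kcal/mol in place of -34.6 kcal/mol.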